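`CCC[C:6]#[C:2][C:1]1([O:3][S:4]C)CCC1`

In the reactant, C1 is a member of a four-membered carbon ring. It bears the oxygen O3, which is joined to the sulfur S4, and S4 carries a methyl group. C1 also bears the alkyne carbon C2, and the other alkyne carbon, C6, carries a propyl chain. The reaction as drawn is `CCC[C:6]#[C:2][C:1]1([O:3][S:4]C)CCC1>>CCC[C:6](=[C:2]=[C:1]1CCC1)[S@@:4](C)=[O:3]`. As drawn, from left to right, this step is a [2,3]-sigmatropic rearrangement of a propargylic sulfenate to an allenyl sulfoxide. The C1-O3 bond breaks and a new bond, C6-S4, forms. C2-C1 rises to a double bond, as does O3-S4, while C6-C2 is drawn triple in the reactant and double in the product. C1 stays in its four-membered ring.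

The saddle point and the minima on both sides were optimised at B3LYP-D3(BJ)/def2-SVP in gas phase, and every other level here is a single point on those geometries. At the saddle point the reacting atoms form a ring of five atoms. How high is the barrier at each level, and how far do the numbers differ from one level to another?

Unless the sentence names something else, read every energy as electronic energy at B3LYP-D3(BJ)/def2-SVP in the gas phase and every barrier as measured from the reactant at its lowest located minimum. The level of the geometries, the reference for the comparison, yields a 23.4 kcal/mol barrier at B3LYP-D3(BJ)/def2-SVP in the gas phase, in electronic energy, above the reactant at its lowest located minimum. Two of the single points share a basis set. One of them returns a 23.0 kcal/mol barrier at B3LYP/6-31G(d)//B3LYP-D3(BJ)/def2-SVP in the gas phase, in electronic energy, above the reactant at its lowest located minimum. The other returns a 21.8 kcal/mol barrier at B3LYP-D3(BJ)/6-31G(d)//B3LYP-D3(BJ)/def2-SVP in the gas phase, in electronic energy, above the reactant at its lowest located minimum. A third keeps the functional of the second and changes the basis set, returning a 17.4 kcal/mol barrier at B3LYP-D3(BJ)/def2-TZVP//B3LYP-D3(BJ)/def2-SVP in the gas phase, in electronic energy, above the reactant at its lowest located minimum. The fourth changes both the functional and the basis set and returns a 30.7 kcal/mol barrier at M06-2X/6-311+G(d,p)//B3LYP-D3(BJ)/def2-SVP in the gas phase, in electronic energy, above the reactant at its lowest located minimum.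

What energy separates the two ends of the step at each level? The level of the geometries places a reaction energy of 10.1 kcal/mol at B3LYP-D3(BJ)/def2-SVP in the gas phase, in electronic energy, between the reactant and the product, each at its lowest located minimum. The first single point returns a reaction energy of 7.2 kcal/mol at B3LYP/6-31G(d)//B3LYP-D3(BJ)/def2-SVP in the gas phase, in electronic energy, between the reactant and the product, each at its lowest located minimum, and the second returns a reaction energy of 7.1 kcal/mol at B3LYP-D3(BJ)/6-31G(d)//B3LYP-D3(BJ)/def2-SVP in the gas phase, in electronic energy, between the reactant and the product, each at its lowest located minimum. The third returns a reaction energy of -2.1 kcal/mol at B3LYP-D3(BJ)/def2-TZVP//B3LYP-D3(BJ)/def2-SVP in the gas phase, in electronic energy, between the reactant and the product, each at its lowest located minimum. The fourth returns a reaction energy of 14.0 kcal/mol at M06-2X/6-311+G(d,p)//B3LYP-D3(BJ)/def2-SVP in the gas phase, in electronic energy, between the reactant and the product, each at its lowest located minimum.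

How large is each shift of the barrier against the level of the geometries? Taking the levels in the same order, in electronic energy in the gas phase, the change from B3LYP-D3(BJ)/def2-SVP to B3LYP/6-31G(d)//B3LYP-D3(BJ)/def2-SVP moves the barrier, counted from the reactant at its lowest located minimum, by 0.4 kcal/mol: the two values count as about the same. For the second single point, in electronic energy in the gas phase, the change from B3LYP-D3(BJ)/def2-SVP to B3LYP-D3(BJ)/6-31G(d)//B3LYP-D3(BJ)/def2-SVP lowers the barrier, counted from the reactant at its lowest located minimum, by 1.6 kcal/mol. For the third, in electronic energy in the gas phase, the change from B3LYP-D3(BJ)/def2-SVP to B3LYP-D3(BJ)/def2-TZVP//B3LYP-D3(BJ)/def2-SVP lowers the barrier, counted from the reactant at its lowest located minimum, by 6.0 kcal/mol. For the fourth, in electronic energy in the gas phase, the change from B3LYP-D3(BJ)/def2-SVP to M06-2X/6-311+G(d,p)//B3LYP-D3(BJ)/def2-SVP raises the barrier, counted from the reactant at its lowest located minimum, by 7.3 kcal/mol. Outside that comparison, ωB97M-V/def2-TZVP, which benchmarks usually find more accurate, gives this step a barrier of 25.5 kcal/mol on the same geometries. For steps of this kind ωB97M-V/def2-TZVP puts the reaction energy about 11 kcal/mol lower than M06-2X/6-311+G(d,p) does, which would make it about +3 kcal/mol for this step. By experiment this kind of rearrangement runs downhill, even where a calculation makes it uphill: in solution, propargylic sulfenates as a rule turn wholly into the allenyl sulfoxides.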